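What happens when this methyl-bearing ring of nitrogens meets the alkene with boron on it, and how high is the climb?

Start with the drawing, `C[c:1]1[n:7][n:3][cH:10][n:5][n:2]1.COB(OC)[CH:9]=[CH2:4]>>COB(OC)[C@@H:9]1[C@@H:10]2[N:3]=[N:7][C@@:1](C)([N:2]=[N:5]2)[CH2:4]1`. The first partner is a six-membered ring of four nitrogens and two carbons. A methyl group sits on C1, and C10 carries a hydrogen. The neighbours of both carbons are ring nitrogens: N2 and N7 flank C1, while N3 and N5 flank C10. On the alkene, C9 carries the boron atom with its two methoxy groups, and C4 is a bare methylene end. C1 and C10 stand opposite each other in the ring. Two bonds form, C1-C4 and C10-C9. As drawn, C4-C9 drops to a single bond, while N2-N5 and N7-N3 each rise to a double bond. The product has C1 and C10 joined by three bridges of two atoms each: C4-C9, N7-N3 and N2-N5. The methyl group stays on C1 and the boron stays on C9.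

The step drawn here, read from left to right, is a Diels-Alder reaction of an azine with an alkene.

From the structures one would expect both new bonds to form in a single event through one transition state, with no intermediate on the way. The forecaster reasoned that the boron group would pull donor density away from C9. The forecaster mistakenly took that to leave C4 as the more nucleophilic end of the alkene; as a π acceptor, the boron group makes C4 the electrophilic end. The forecaster expected C1-C4 to be the more advanced bond at the transition state, with C10-C9 lagging behind it. The forecaster judged the pair reasonably matched but not strongly activated, and it reasoned that the barrier would reflect this. The forecaster expected a central transition state, near the middle of the path.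

Now to the calculation. The level is B3LYP-D3(BJ)/def2-SVP in the gas phase, the energies are given in electronic energy and a barrier is counted from the complex of the two partners, unless something else is named. By bond order is meant the Wiberg bond order in the IAO basis, by charge the IAO charge. Keep your eye on C1-C4 and C10-C9. Once 3% of the stretch of the path in which the bonds change lies behind, the electronic energy at B3LYP-D3(BJ)/def2-SVP in the gas phase has come to 7.3 kcal/mol above the complex of the two partners; C1-C4 measures 2.64 Å (bond order 0.06), C10-C9 measures 2.70 Å (0.05).

Where does the transition state lie? The transition state is reached at 54% of the stretch of the path in which the bonds change. Look again at C1-C4 and C10-C9 at that spot. Once 54% of the stretch of the path in which the bonds change lies behind, the electronic energy at B3LYP-D3(BJ)/def2-SVP in the gas phase has come to 16.8 kcal/mol above the complex of the two partners; C1-C4 measures 2.11 Å (bond order 0.39), C10-C9 measures 2.17 Å (0.35). The path goes on beyond the point at 54% of that stretch: the energy there is still 28.7 kcal/mol above the minimum at the product end of the path. The step comes to a reaction energy of -11.9 kcal/mol in electronic energy between the minima at the two ends of the path at B3LYP-D3(BJ)/def2-SVP in the gas phase.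

How high is the climb? The calculation gives a barrier of 17.5 kcal/mol in electronic energy above the complex of the two partners at ωB97M-V/def2-TZVP//B3LYP-D3(BJ)/def2-SVP in the gas phase. The path's own figure is a barrier of 16.8 kcal/mol in electronic energy above the complex of the two partners at B3LYP-D3(BJ)/def2-SVP in the gas phase. The blind forecast of 16.0 kcal/mol for the barrier in electronic energy above the complex of the two partners at B3LYP-D3(BJ)/def2-SVP in the gas phase came out 0.8 kcal/mol too low, which counts as a hit.

Do the two new bonds change together or one after the other? C1-C4 and C10-C9 are about equally far along at the transition state. C1-C4 reaches half of its change at 60% of the stretch of the path in which the bonds change, and C10-C9 reaches half of its change at 63% of that stretch. The blind forecast that C1-C4 would change before C10-C9 along the path stays open: the calculation does not settle it.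

The forecast that the transition state would be central does not hold: judged by how far the bond changes have come, the transition state is early. As for the shape of the path, the forecast that the path would run in one stage holds: the path has a single stage. B3LYP-D3(BJ)/def2-SVP puts this step's reaction energy too high: on the same geometries ωB97M-V/def2-TZVP gives -18.5 kcal/mol.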